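Student: How high does the barrier come out for this azide and this nitrile-bearing alkene, what does the saddle point look like, and how close could someone get from the drawings alone?

Tutor: Let us begin with what the forecaster could see. It had the two drawn molecules, the list of bonds that change, the method and the medium. It had no number from the calculation. To fix names, partner A is `C[Si](C)(C)[N:6]=[N+:5]=[N-:2]`, which bears N2, N5 and N6, and partner B is `C/[CH:4]=[CH:3]/C#N`, which bears C3 and C4. In partner A the trimethylsilyl group sits on N6, N5 is the middle nitrogen with the formal positive charge, and N2 is the terminal nitrogen with the formal negative charge. In partner B the cyano group is attached to C3 and the methyl group to C4. As drawn, N6-C3 forms and N2-C4 forms, and the product holds a ring of five atoms with the silyl group still on N6.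

Now the reasoning. The forecaster reasoned that the cyano group would pull down the empty orbital of the alkene, so that donation from the filled orbital of the azide should be the main interaction. It thought that this filled orbital would weigh heaviest on the silyl-bearing nitrogen, and that the empty orbital would weigh heaviest on the methyl-bearing carbon. The drawn product joins these ends the other way round, so the forecaster judged this orientation to be the electronically poorer one and expected an increment on the barrier it assumed for ordinary azide additions to alkenes. For the geometry, the forecaster argued that the anionic terminus should be a nucleophile in its own right, so that its bond to the methyl-bearing carbon would be the shorter of the two. It expected both forming bonds to stand well beyond single-bond length with the alkene partly pyramidalised, and the forecaster concluded that the transition state should be central.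

Turn to the optimised saddle point, where the reacting atoms form a ring of five atoms and the vibrational analysis has a single imaginary frequency of 460i cm-1. Take the bond at the silyl-bearing nitrogen: the structure has N6-C3 measuring 2.11 Å at the transition state. On that distance, the forecast of 2.35 Å for N6-C3 is 0.24 Å longer than the calculated value. The other new bond appears as N2-C4 measuring 1.99 Å. The forecast of 2.15 Å for N2-C4 is 0.16 Å longer than the calculated value.

Distances alone leave open how much bonding is in place, and for that we need a convention: the charges are IAO charges and the bond orders are of Wiberg's kind, in the IAO basis, at B3LYP-D3(BJ)/def2-SVP. By that measure, N6-C3 has covered 37% of the way to its product bond order at the transition state, and N2-C4 has covered 47% of the way to its product bond order. Across the pair, on average the two forming bonds stand at 42% of their change in bond order. As for where the saddle point lies along the path, the blind forecast that the transition state would be central holds: this is a central transition state.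

Last comes the energy, which also needs its convention: what follows is enthalpy at ωB97M-V/def2-TZVP on geometries from B3LYP-D3(BJ)/def2-SVP in the gas phase wherever nothing else is named, with each barrier counted from the complex of the two partners. The climb to the saddle point comes out as a barrier of 26.8 kcal/mol in enthalpy above the complex of the two partners at ωB97M-V/def2-TZVP//B3LYP-D3(BJ)/def2-SVP in the gas phase. Set against this figure, the blind forecast of 21.0 kcal/mol for the barrier in enthalpy above the complex of the two partners at ωB97M-V/def2-TZVP//B3LYP-D3(BJ)/def2-SVP in the gas phase lies 5.8 kcal/mol under the calculated value.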